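`CC[N:8]([SiH3:4])[C:2](C)=[O:6]>>CC/[N:8]=[C:2](\C)[O:6][SiH3:4]`

`C[C:2](=[O:6])[N:8](c1cccc([N+](=O)[O-])c1)[SiH3:4]>>C/[C:2]([O:6][SiH3:4])=[N:8]\c1cccc([N+](=O)[O-])c1`

Read from left to right, both reactions drawn here are of one class: each is a 1,3-shift of a silyl group from nitrogen to oxygen.

Same in both the ethyl member and the 3-nitrophenyl member: an acetyl unit, where C2 carries a methyl group and is double-bonded to O6, is attached to N8, and N8 also carries a silyl group through Si4. Each reactant is therefore an amide with silicon on its nitrogen. Note for later: the reacting atoms make the chain Si4, N8, C2, O6, and the silicon ends up on the oxygen at the far end of that chain. Bond changes, identical in the two reactions: Si4-O6 forms and Si4-N8 breaks. N8-C2 rises to a double bond, and C2-O6 drops to a single bond. One group differs, the third substituent on N8. The ethyl member has an ethyl group there, attached through its methylene carbon. The 3-nitrophenyl member has a benzene ring there, attached through a ring carbon, with the nitro group further off at the meta position of that ring. So the varied group stands directly on a reacting atom, the one that loses its bond to silicon. Each product is a silyl imidate, with silicon on O6 and the ethyl or 3-nitrophenyl group still on N8, now the imine nitrogen.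

Every barrier below is computed at B3LYP-D3(BJ)/def2-SVP in the gas phase; gaps of 1.0 kcal/mol or less are left uncalled; one set of geometries, from B3LYP-D3(BJ)/def2-SVP, serves both kinds of energy, and the harmonic frequencies come from there too; a barrier means, for both members, the height above the reactant at its lowest located minimum; to get the zero-point-corrected energy, the harmonic vibrations' zero-point energy is added to the electronic energy.

The ethyl member comes to a barrier of 13.6 kcal/mol in electronic energy, the 3-nitrophenyl member to one of 11.5 kcal/mol: the 3-nitrophenyl member has the lower one, by 2.1 kcal/mol.

For the ethyl member the barrier in the zero-point-corrected energy is 13.1 kcal/mol, for the 3-nitrophenyl member it is 11.4 kcal/mol; between the two lies a gap of 1.7 kcal/mol, the 3-nitrophenyl member being the lower.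

The change from electronic energy to the zero-point-corrected energy moves the ethyl member's barrier by -0.5 kcal/mol and the 3-nitrophenyl member's by -0.1 kcal/mol; taken as the 3-nitrophenyl member's barrier less the ethyl member's, the gap is -2.1 kcal/mol in electronic energy and -1.7 kcal/mol in the zero-point-corrected energy, a move of 0.4 kcal/mol.

With 244 pairs of 171 reactions of this class counted, the same change of the kind of energy moves a barrier by 0.5 kcal/mol in the median and a pair's gap by 0.2 kcal/mol, sizes without sign; eight of ten gaps move by 0.3 kcal/mol or less; where the gap is called in electronic energy, in 162 pairs, the order holds in the zero-point-corrected energy in 151, turns in none and is too close to call in 11; this pair is among those counted.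

Turning to a further pair of the class, the gap in electronic energy carries over to the zero-point-corrected energy as it is, within 0.3 kcal/mol in eight cases of ten; a single barrier is another matter: its median move, 0.5 kcal/mol, is at least twice the gap's, 0.2 kcal/mol; none of these numbers says how accurate the harmonic treatment is.

This pair's gap moves by 0.4 kcal/mol, beyond the 0.3 kcal/mol that eight of ten keep; the 3-nitrophenyl member has the lower barrier in electronic energy and in the zero-point-corrected energy alike: the order holds.

How often such an estimate holds was counted on some computed cases of the class; for further cases it may hold less often.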